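`C[N+:9]([C-:8](c1ccccc1)[CH:2]=[CH2:6])=[CH2:1]`

Which bonds must be made and broken among the labelled atoms C1, C2, C6, C8 and N9 in `C[N+:9]([C-:8](c1ccccc1)[CH:2]=[CH2:6])=[CH2:1]>>C[N:9]1[C:8](c2ccccc2)=[CH:2][CH2:6][CH2:1]1`, and what does the calculation give for the barrier of this step?

The step drawn here, read from left to right, is a 1,5-electrocyclisation of a C-vinyl azomethine ylide.

One bond has to be made: C1-C6, between the two carbon ends of the reactant. Three other bonds change their order: N9-C1 drops to a single bond, C2-C6 drops to a single bond, and C8-C2 rises to a double bond. Every atom keeps its neighbours from the reactant, so no bond is broken.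

The reactant `[CH2:6]=[CH:2][C-:8](c1ccccc1)[N+:9](=[CH2:1])C` is an open chain of five reacting atoms in the sequence C1, N9, C8, C2, C6. C1 is a methylene end, joined by a double bond to N9. N9 carries the formal positive charge and a methyl group, and a single bond joins it to C8. C8 carries the formal negative charge and a phenyl group, and a single bond joins it to C2. C2 bears one hydrogen and is joined by a double bond to C6, the other methylene end. The two formal charges stand on the neighbouring atoms N9 and C8, and the reactant is neutral overall. C1 and C6 bear hydrogen alone; the methyl and phenyl groups stand on the inner atoms of the chain.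

The product `C[N:9]1[CH2:1][CH2:6][CH:2]=[C:8]1c1ccccc1` is a five-membered ring closed by C1-C6, with its one ring double bond at C8-C2. N9 and C8 are now neutral, N9 with three single bonds and C8 with its phenyl group, and C1 and C6 are methylene groups in the ring.

Electronic energies in the gas phase, barriers from the reactant at its lowest located minimum; both levels on geometries from B3LYP-D3(BJ)/def2-SVP.

Between B3LYP/def2-SVP and B3LYP-D3(BJ)/def2-SVP this step's barrier moves by 0.0 kcal/mol: from 10.5 kcal/mol to 10.5 kcal/mol.

In its class, 49 steps computed alike, the same change comes to -0.5 kcal/mol in the median and to between -1.0 kcal/mol and +0.1 kcal/mol in eight of ten: this step lies inside that span.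

The class's median move, -0.5 kcal/mol, is small: what counts on a next step of this class computed alike is the allowance: the barrier at B3LYP/def2-SVP with the median added came within 0.6 kcal/mol of the barrier at B3LYP-D3(BJ)/def2-SVP in eight of ten or more of these steps.

This step's own sum, 10.0 kcal/mol, misses its barrier at B3LYP-D3(BJ)/def2-SVP by 0.5 kcal/mol: within the allowance; with nothing added the two barriers lie 0.0 kcal/mol apart; this step is itself among the 49 steps counted.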